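Notes to self on this pair.

`O=[C:2]([CH:8]=[N+:6]=[N-:1])[CH2:5]F>>[N:1]#[N:6].O=[C:2]=[CH:8][CH2:5]F`

`Cl[CH2:5][C:2]([CH:8]=[N+:6]=[N-:1])=[O:7]>>[N:1]#[N:6].Cl[CH2:5][CH:8]=[C:2]=[O:7]`

The two reactions shown share their class: either one, taken from left to right as drawn, is a Wolff rearrangement.

Same in both: the fluoro member and the chloro member each have one molecule on the left-hand side, a diazo ketone, with the carbonyl carbon C2 bonded to the diazo carbon C8 and to the methylene carbon C5. Each right-hand side holds two molecules: dinitrogen, made of N1 and N6, and a ketene, in which C2 is doubly bonded to oxygen and to C8, with C5 attached to C8. New on the right-hand side: the C5-C8 bond. Gone: C5-C2 and C8-N6. C2-C8 rises to a double bond, and N6-N1 rises to a triple bond. The one group that differs is the halogen on C5: fluorine in the fluoro member, chlorine in the chloro member. C5 is an atom whose bonds change, so on both sides the halogen stands directly on such an atom.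

The four reaction energies are electronic energies, computed for the gas phase; the structures of reactants and products were optimised once, at B3LYP-D3(BJ)/def2-SVP, and both levels use them; which member has the lower, that is the more negative, reaction energy is said only for differences above 1.0 kcal/mol; both reaction energies are defined alike: the difference between the separate, relaxed molecules of the two sides, with the left-hand side subtracted.

The fluoro member has a reaction energy of -24.8 kcal/mol at B3LYP-D3(BJ)/def2-SVP, the chloro member one of -22.8 kcal/mol; the difference comes to 2.0 kcal/mol, and the lower value belongs to the fluoro member.

For the reaction energy at ωB97M-V/def2-TZVP the calculation returns -38.0 kcal/mol for the fluoro member and -34.3 kcal/mol for the chloro member; the difference comes to 3.7 kcal/mol, and the lower value belongs to the fluoro member.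

Run the chloro member's reaction forwards and the fluoro member's backwards, on paper: the energy of that exchange is the chloro member's reaction energy less the fluoro member's.

Putting ωB97M-V/def2-TZVP in place of B3LYP-D3(BJ)/def2-SVP shifts the fluoro member's reaction energy by -13.2 kcal/mol and the chloro member's by -11.5 kcal/mol: the difference goes from +2.0 kcal/mol to +3.7 kcal/mol, a change of 1.7 kcal/mol.

Within the class (135 counted pairs from 108 reactions), the median shift of a reaction energy is 11.5 kcal/mol in size, the median change of a difference 0.3 kcal/mol; eight in ten differences change by 0.9 kcal/mol or less; for the 63 pairs that can be ranked at B3LYP-D3(BJ)/def2-SVP, the ranking at ωB97M-V/def2-TZVP is the same in 55, reversed in none and too close to call in 8; this pair is part of that count.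

Looking ahead to the next pair of this class, estimate the difference at ωB97M-V/def2-TZVP by the one at B3LYP-D3(BJ)/def2-SVP; eight times out of ten the two lie within 0.9 kcal/mol; the ranking is kept in 55 of 63 ranked pairs; for a single reaction energy the median shift is 11.5 kcal/mol, two times the difference's 0.3 kcal/mol or more; what is measured is the change of level, not the error of either level.

This pair's own difference changes by 1.7 kcal/mol between the two settings, outside the rule's 0.9 kcal/mol; at B3LYP-D3(BJ)/def2-SVP as at ωB97M-V/def2-TZVP, the lower reaction energy belongs to the fluoro member.

How often such an estimate holds was counted on some computed cases of the class; for further cases it may hold less often.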